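`C[O:2][C:6][CH2:1]c1ccncc1`

We have two bonds on this board: H1-C6 has to form and H1-C1 has to break, in the reaction `C[O:2][C:6][CH2:1]c1ccncc1>>C[O:2]/[CH:6]=[CH:1]/c1ccncc1`. Let us read the left side atom by atom. C6 is the carbene carbon: it is bonded to O2, which carries the methyl group, to C1, and to nothing else. C1 carries two hydrogens, one of them H1, and the six-membered ring with its one nitrogen, joined at the ring carbon opposite that nitrogen. Now we read the right side. C6 holds the former H1 and O2, and C1 holds one hydrogen and the same ring. C1-C6 is drawn single on the left and double on the right, so C1-C6 rises to a double bond. H1 changes its partner: it is on C1 on the left and on C6 on the right, and those two carbons are neighbours.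

The step drawn here, read from left to right, is a 1,2-shift of hydrogen in a singlet carbene.

Two conventions go up in the corner of the board for the numbers we are about to use. For a start, energies are given in electronic energy at B3LYP-D3(BJ)/def2-SVP in the gas phase, unless something else is named, and a barrier is counted from the minimum at the reactant end of the path. Likewise, bond orders are Wiberg bond orders in the IAO basis and charges are IAO charges. The path has a single stage.

The atom to watch is H1, with its bonds H1-C6 and H1-C1. At 22% of the stretch of the path in which the bonds change the electronic energy at B3LYP-D3(BJ)/def2-SVP in the gas phase is 7.8 kcal/mol above the minimum at the reactant end of the path, with H1-C6 at 1.70 Å (bond order 0.11), H1-C1 at 1.14 Å (0.79).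

We keep our eyes on H1 as it sits between C1 and C6, and we ask the next thing. Where does the transition state lie? The transition state lies at 58% of the stretch of the path in which the bonds change. And how far have the bond changes come there? Judged by how far the bond changes have come at the transition state, 49% on average (under 40% early, over 60% late), the transition state is central; the per cent of the stretch says where it lies on the way, which is another measure. How high does the energy stand at that transition state? The calculation gives a barrier of 19.1 kcal/mol in electronic energy above the minimum at the reactant end of the path at B3LYP-D3(BJ)/def2-SVP in the gas phase. Next to it we write a barrier of 21.0 kcal/mol in electronic energy above the minimum at the reactant end of the path at ωB97M-V/def2-TZVP//B3LYP-D3(BJ)/def2-SVP in the gas phase.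

Now we go on to the far side of the saddle point, and again we look at H1-C6 and H1-C1. At 76% of the stretch of the path in which the bonds change the electronic energy at B3LYP-D3(BJ)/def2-SVP in the gas phase is 11.4 kcal/mol above the minimum at the reactant end of the path, with H1-C6 at 1.21 Å (bond order 0.71), H1-C1 at 1.52 Å (0.20). At 76% of that stretch the path is not yet at its end: the energy there lies 67.3 kcal/mol above the minimum at the product end of the path. The step has a reaction energy in electronic energy between the minima at the two ends of the path at B3LYP-D3(BJ)/def2-SVP in the gas phase that comes to -55.9 kcal/mol.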